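`CO[C:1]1=[C:9](C=O)[C@H:7]2CC[C@@H:8]1[C:2]2=[O:6]>>CO[C:1]1=[CH:8]CC[CH:7]=[C:9]1C=O.[C-:2]#[O+:6]`

`CO[C:1]1=[C:9](c2ccccn2)[C@H:7]2CC[C@@H:8]1[C:2]2=[O:6]>>CO[C:1]1=[CH:8]CC[CH:7]=[C:9]1c1ccccn1.[C-:2]#[O+:6]`

Each of the two reactions drawn here, read from left to right, is a cheletropic loss of carbon monoxide from a cyclic ketone to a diene.

The two structures differ in a single place: C9 carries a formyl group in the formyl member, and in the 2-pyridyl member it carries a pyridine ring joined through the ring carbon next to nitrogen. All else in the drawings is shared. Each reactant is a bicyclic ketone with C7 and C8 as its bridgeheads. Three bridges link these two atoms: the carbonyl carbon C2 with its oxygen O6, a chain of two methylene groups, and the alkene pair C9 and C1, with C9 bonded to C7 and C1 bonded to C8. A methoxy group stands on C1. In both members two bonds break, C7-C2 and C8-C2, and the drawing shows no bond forming between atoms that were previously unbonded. The remaining changes are changes of bond order. C9-C1 drops to a single bond, while C7-C9 and C1-C8 each rise to a double bond. C2-O6 rises to a triple bond. The varied group stands on C9, an atom that keeps all three of its neighbours while two of its ring bonds change order. C9 is directly bonded to C7, one of the two atoms that lose their bond to C2, and lies two bonds from C8. The products are carbon monoxide, built from C2 and O6, and a cyclohexadiene bearing the methoxy group on C1 and the varied group on C9.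

At 1.0 kcal/mol or less a gap counts as too close to call; no structure is optimised anew for either level: the geometries are those of B3LYP-D3(BJ)/def2-SVP; the numbers compared are electronic energies in the gas phase; both members' barriers are counted from the reactant at its lowest located minimum.

At B3LYP/def2-SVP one finds a barrier of 35.4 kcal/mol for the formyl member and of 36.9 kcal/mol for the 2-pyridyl member; the formyl member's is the lower by 1.5 kcal/mol.

At B3LYP-D3(BJ)/def2-SVP the calculation gives 35.2 kcal/mol for the formyl member and 36.1 kcal/mol for the 2-pyridyl member, a gap of 0.9 kcal/mol: too close to call.

Set against B3LYP/def2-SVP, B3LYP-D3(BJ)/def2-SVP moves the formyl member's barrier by -0.2 kcal/mol and the 2-pyridyl member's by -0.8 kcal/mol; the gap, the 2-pyridyl member's barrier less the formyl member's, goes from +1.5 kcal/mol to +0.9 kcal/mol: a move of 0.6 kcal/mol.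

Taking the counted pairs of the class together, 320 pairs of 264 reactions, the sizes of the moves have these medians: 1.0 kcal/mol for a barrier, 0.3 kcal/mol for a gap; for eight of ten gaps the move is 0.6 kcal/mol or less; where the gap is called at B3LYP/def2-SVP, in 129 pairs, the order holds at B3LYP-D3(BJ)/def2-SVP in 110, turns in none and is too close to call in 19; this pair is among those counted.

As for a further pair of this class, take the gap at B3LYP/def2-SVP as the estimate of the gap at B3LYP-D3(BJ)/def2-SVP, usually to within 0.6 kcal/mol; the barriers themselves move at least twice as far: 1.0 kcal/mol in the median against 0.3 kcal/mol; how true either level is lies outside these numbers.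

For this pair the gap's move is 0.6 kcal/mol: within the 0.6 kcal/mol that covers eight cases of ten; the order of the two is called at B3LYP/def2-SVP and too close to call at B3LYP-D3(BJ)/def2-SVP.

How often such an estimate holds was counted on some computed cases of the class; for further cases it may hold less often.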